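Take the reaction `O=[C:5]=[C:8](F)F.CC(C)[C:7]#[C:9]C(F)(F)F>>CC(C)[C:7]1=[C:9](C(F)(F)F)[C:8](F)(F)[C:5]1=O` and begin with the bonds. Two bonds have to form, C8-C9 and C5-C7, and no bond has to break outright. C8-C5 drops to a single bond, and C7-C9 is drawn triple on the left and double on the right. The step drawn here, read from left to right, is a [2+2] cycloaddition of a ketene with an alkyne to a cyclobutenone. Partner A is `O=[C:5]=[C:8](F)F`, which bears C5 and C8, and partner B is `CC(C)[C:7]#[C:9]C(F)(F)F`, which bears C7 and C9.

Now look at what sits on those four carbons. C5 carries the oxygen, C8 carries two fluorines, C7 carries an isopropyl group and C9 carries a trifluoromethyl group. You can read off what each new bond joins: C5-C7 links the carbonyl carbon to the carbon with the isopropyl group, and C8-C9 links the carbon with the two fluorines to the carbon with the trifluoromethyl group. In the product, the double bond between C7 and C9 stays in the ring. What should you ask of this step? Do the two new bonds grow in step, or does one of them go first? And which partner gives electrons to which?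

Go to the transition state and measure. The optimised structure has C8-C9 at 2.70 Å and C5-C7 at 1.93 Å at the transition state. For comparison, the path finishes with C8-C9 measuring 1.52 Å at the product end of the path and C5-C7 measuring 1.51 Å.

How far has each bond come? By bond order is meant the Wiberg bond order in the IAO basis, by charge the IAO charge, at B3LYP-D3(BJ)/def2-SVP. On that count, the saddle point carries a C5-C7 bond order of 0.36 at the transition state and a C8-C9 bond order of 0.10. And the two bonds that were already there? They stand at a C8-C5 bond order of 1.44 and a C7-C9 bond order of 2.37. Along the path C5-C7 changes before C8-C9. The path runs in two stages through a single transition state, with no minimum between them.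

What motion carries the system across the saddle point? The calculation finds a single imaginary frequency of 319i cm-1, and C5-C7 makes up 96% of the stretching of the two forming bonds in the imaginary mode.

Where does this point lie between the two ends? The transition state is early, and the two forming bonds have made 23% of their change in bond order on average at the transition state.

Which way do the electrons go? Compare the frontier orbitals: the gap from the HOMO of partner A to the LUMO of partner B at B3LYP-D3(BJ)/def2-SVP, 6.6 eV, is larger than the gap from the HOMO of partner B to the LUMO of partner A at B3LYP-D3(BJ)/def2-SVP, 5.3 eV. At the saddle point itself, partner B has given up 0.17 e of charge at the transition state.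

Now you can ask what all this costs. Energies are given in electronic energy at ωB97X-D/def2-TZVP//B3LYP-D3(BJ)/def2-SVP in the gas phase and a barrier is counted from the complex of the two partners, unless something else is named. The climb comes out as a 13.5 kcal/mol barrier in electronic energy above the complex of the two partners at ωB97X-D/def2-TZVP//B3LYP-D3(BJ)/def2-SVP in the gas phase. And where does the step end? The path closes with a reaction energy of -70.2 kcal/mol in electronic energy between the minima at the two ends of the path at ωB97X-D/def2-TZVP//B3LYP-D3(BJ)/def2-SVP in the gas phase.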